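Notes to self. Bonds to make and break in `CC[S@:4]([CH2:1][CH3:6])=[N:9]C(=O)c1c(F)c(F)c(F)c(F)c1F>>[CH2:6]=[CH2:1].CC[S:4][NH:9]C(=O)c1c(F)c(F)c(F)c(F)c1F`: H6-N9 forms, H6-C6 and C1-S4 break.

The step drawn here, read from left to right, is a syn elimination of a sulfilimine over five centres, the nitrogen taking the beta hydrogen, giving an alkene and a sulfenamide.

Reactant, atom by atom. The sulfur, S4, has three partners as drawn: two ethyl groups and N9, with a double bond to N9. Neither S4 nor N9 carries a formal charge. N9 has no hydrogen on the left side, and its other partner is the carbonyl carbon of a pentafluorobenzoyl group: a benzene ring with fluorine at all five open positions, joined through the carbonyl carbon. One ethyl group does the reacting. In that group C1 is the methylene carbon, bonded to S4, and C6 is the methyl carbon, which bears H6 among its three hydrogens. The reacting atoms make a chain as drawn: H6 on C6, C6 on C1, C1 on S4, S4 on N9.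

Now the change along that chain. H6 passes from C6 to N9. C6-C1 rises to a double bond. C6 ends with two hydrogens, C1 has two on both sides, and the pair leaves as ethylene, `[CH2:6]=[CH2:1]`. The second product is the sulfenamide `CC[S:4][NH:9]C(=O)c1c(F)c(F)c(F)c(F)c1F`. There S4 has two partners, an ethyl group and N9, and the sulfur-nitrogen link is drawn single. N9 now bears the former H6, S4 and the pentafluorobenzoyl group.

Nothing was optimised in a solvent model: the gas-phase geometries are kept, and the energy in such a model is computed on them as they are; barriers are heights above the reactant at its lowest located minimum; every barrier here is an electronic energy at B3LYP-D3(BJ)/def2-SVP. For this step a barrier of 26.3 kcal/mol in the gas phase stands beside one of 28.2 kcal/mol in a conductor-like polarizable continuum model of acetonitrile; the shift with the change of medium is +1.9 kcal/mol. Among the steps counted for the class, 75 in all, the median shift of the barrier is +3.2 kcal/mol; eight of ten lie between +1.2 kcal/mol and +4.6 kcal/mol; this step, itself counted, lies within that span. For a further step that belongs to this class, the barrier in the gas phase plus 3.2 kcal/mol serves as the estimate of the one in the conductor-like model of acetonitrile, the margin being 2.0 kcal/mol, the farthest that the span runs from its median; no error of a continuum model is in that margin, only the spread of the shift; more than half of the median shift is margin here (2.0 kcal/mol of 3.2 kcal/mol): the direction carries to a further step, the size much less so. With this step's own numbers the rule reads 26.3 kcal/mol plus 3.2 kcal/mol, or 29.5 kcal/mol; the barrier computed in the conductor-like model of acetonitrile is 28.2 kcal/mol, and that leaves 1.3 kcal/mol, inside the margin; the barrier in the gas phase, left as it is, lies 1.9 kcal/mol from the value computed in the conductor-like model of acetonitrile. With the geometries unchanged, a better level, ωB97M-V/def2-TZVP, gives this step a gas-phase barrier of 37.2 kcal/mol.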